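Start with what holds still: every bond stays put through this step, each atom keeps its neighbours, and the first and last drawings are one and the same structure. Here is `[nH]1c2ccc[cH:2][c:6]2[c:1](-[c:7]2[cH:4]c(nc3[c:8]2cccc3)/C=C/c2ccccc2)[cH:3]1`, molecule A, and here is `C1C[C@H](CNC1)Cn1c(=O)[cH:10][c:13]([c:11]2ccccc12)-[c:14]1[c:16]2[cH:15]c[nH]c2cc[cH:12]1`, molecule B. Each shows the passage of two linked aromatic rings through a common plane. Each drawing has a six-membered nitrogen ring fused to a benzene ring, and each hangs an indole unit, a benzene ring fused to a five-membered ring with a nitrogen-hydrogen group, on that nitrogen ring by a single bond. Behind both energies and geometries stands a neural network potential named OrbMol v2. On the nitrogen-ring end the two axes look alike: C7 and C13 each sit opposite the ring nitrogen. The indole end is where they part. In the first drawing C1 belongs to the five-membered ring, one atom along from the carbon that carries the nitrogen-hydrogen group, while in the second C14 belongs to the benzene half of the indole unit.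

Now the first drawing in detail. Around C1-C7 of molecule A, C8 belongs to a fused ring, C4 bears a hydrogen, C6 belongs to a fused ring and C3 bears a hydrogen. Follow the ring edges through the turn. In the flat form of molecule A C6 lines up with C4, and C3 with C8. Then check the ring planes. The angle between the two ring planes of molecule A is about 50° in the starting form, 4° at the top of the barrier and about 50° in the final form. At the top of the barrier, where C6 of molecule A meets C4, H2···H4 is down to 1.73 Å. Here H2 sits on the benzene half of the indole unit and H4 on the nitrogen ring. Gas-phase electronic energy is meant, counted from the starting minimum. The turn here carries a 9.2 kcal/mol barrier for molecule A. Each barrier comes from one starting conformer only. The end of molecule A lies at 0.0 kcal/mol against the start, which counts as level. The potential imitates ωB97M-V with def2-TZVPD.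

On to the second drawing, where a carbonyl group sits next to the ring nitrogen. Next to the axis of molecule B, C16 belongs to a fused ring, C12 bears a hydrogen, C11 belongs to a fused ring and C10 bears a hydrogen. At the top of the barrier C16 of molecule B faces C10 and C12 faces C11. The twist of one ring against the other of molecule B reads 11° at the top of the barrier, against about 65° in the starting form and about 65° in the final form. Where C16 of molecule B passes C10, H15···H10 closes to 1.83 Å at the top of the barrier. This time H15 sits on the five-membered ring of the indole unit, and H10 on the carbon beside the carbonyl group. The turn then makes a climb of 16.6 kcal/mol to the saddle point for molecule B. A single transition state was located in each molecule, and more may exist. The end minus the start of molecule B is 0.1 kcal/mol, too little to call one the lower. Molecule B has the higher barrier, 7.4 kcal/mol above that of molecule A. Keep the side groups in view as well: the first drawing carries a phenyl-capped alkene on its nitrogen ring, and the second has a piperidine ring joined through a methylene group to the ring nitrogen. These are different molecules, so a gap in barrier need not come from the axis alone.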